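`Cc1ccc([C:1]#[C:8][CH2:2][N+:5](C)(C)[O-:9])cc1`

Which bonds have to be made and broken? C1-O9 has to be made and C2-N5 has to be broken, as you can read from the reaction: `Cc1ccc([C:1]#[C:8][CH2:2][N+:5](C)(C)[O-:9])cc1>>Cc1ccc([C:1](=[C:8]=[CH2:2])[O:9][N:5](C)C)cc1`. The step drawn here, read from left to right, is a [2,3] shift of propargylamine N-oxides to O-allenyl hydroxylamines. What do you have on the left? A propargylamine N-oxide: N5 bears a formal positive charge and carries two methyl groups, the methylene carbon C2 and O9, and O9 bears a formal negative charge. C2 is bonded to C8, and C8 is joined by a triple bond to C1, which carries a para-tolyl group. What do you have on the right? An O-allenyl hydroxylamine: O9 links C1 to N5, N5 carries two methyl groups, and neither N5 nor O9 bears a formal charge. C1 holds the para-tolyl group, O9 and a double bond to C8, and C8 has another double bond to C2, a methylene end with two hydrogens. What becomes of the carbon chain? C1-C8 is a triple bond on the left and a double bond on the right. C8-C2 rises to a double bond. The energies are electronic, in the gas phase; the geometries come from B3LYP-D3(BJ)/def2-SVP and stay the same at both levels; by reaction energy is meant the difference between the reactant and the product, each at its lowest located minimum. This step's reaction energy is -19.1 kcal/mol at B3LYP/def2-SVP and -18.6 kcal/mol at B3LYP-D3(BJ)/def2-SVP; the shift is +0.5 kcal/mol. Over 36 counted steps of this class, the shift has its median at +2.6 kcal/mol; +0.5 kcal/mol to +3.1 kcal/mol holds eight of ten; this step is among those counted and lies at the lower end of that span. With a further step of this class in hand, add 2.6 kcal/mol to its reaction energy at B3LYP/def2-SVP to estimate the one at B3LYP-D3(BJ)/def2-SVP, usually to within 2.1 kcal/mol, that span's farthest reach from its median; it is the shift's spread that the margin measures: how near either level comes to the true value is another matter; the margin, 2.1 kcal/mol, is more than half of the median's 2.6 kcal/mol: the rule tells which way the reaction energy shifts rather than by how much. Worked on this step, -19.1 kcal/mol plus 2.6 kcal/mol makes -16.5 kcal/mol; the value computed at B3LYP-D3(BJ)/def2-SVP is -18.6 kcal/mol, 2.1 kcal/mol away, inside the margin; if the 2.6 kcal/mol is left out, the gap comes to 0.5 kcal/mol, which is less: this step fares better without the rule.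

How often such an estimate holds was counted on some computed cases of the class; for further cases it may hold less often.

B3LYP-D3(BJ)/def2-SVP puts this step's reaction energy too low: on the same geometries ωB97M-V/def2-TZVP gives -12.5 kcal/mol.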